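`C[c:2]1[n:5][n:3](-c2cccc(OC(F)(F)F)c2)[c:6](=O)[o:8]1`

A methyl group sits on C2 and a phenyl ring on N3 in the reactant of `C[c:2]1[n:5][n:3](-c2cccc(OC(F)(F)F)c2)[c:6](=O)[o:8]1>>C[C:2]#[N+:5][N-:3]c1cccc(OC(F)(F)F)c1.O=[C:6]=[O:8]`. That phenyl ring carries a trifluoromethoxy group at a meta position relative to its bond to N3. N5, between C2 and N3, bears no substituent. C6, the neighbour of N3, bears an exocyclic carbonyl oxygen, and O8 links C6 to C2. The reactant is a neutral five-membered ring of two carbon atoms, two nitrogen atoms and one oxygen atom. C2 is drawn with a double bond to N5, and the ring bonds from N3 to C6 and from C6 to O8 are drawn single. On reaction the ring comes apart at two places: C2-O8 breaks and N3-C6 breaks. C6 leaves with both oxygen atoms as carbon dioxide, and C6-O8 rises to a double bond, which gives C6 two double bonds to oxygen. The other product is an open chain: C2 and N5 are now joined by a triple bond, N5 bears a positive formal charge and N3 a negative formal charge. Of this reaction's class 33 reactions are computed by us and summarised on a card (the numbers of one class's reactions, counted together); each is, as drawn, a loss of carbon dioxide from a 1,3,4-oxadiazol-2(3H)-one to a nitrile imine; all of them start from a 1,3,4-oxadiazol-2(3H)-one with a methyl, phenyl or pentafluorophenyl group at position 5 and a carbon-bound group on the nitrogen at position 3. Measured from the minimum at the reactant end of the path, every barrier here is an electronic energy at ωB97M-V/def2-TZVP//B3LYP-D3(BJ)/def2-SVP in the gas phase. The card's barriers have a median of 59.2 kcal/mol; eight of ten lie between 57.3 kcal/mol and 60.1 kcal/mol. The card's test on itself: each member is left out in turn and given the median of the others; the mean absolute error is 0.9 kcal/mol, and 88% of the estimates lie within two kcal/mol. The card's estimate for this reaction, made without it, comes to 59.1 kcal/mol. The barrier that the calculation finds for this reaction is 59.3 kcal/mol. The range of eight in ten of the card's barriers has this one inside it. The estimate stands 0.2 kcal/mol too low, which is smaller than the 0.9 kcal/mol that the card errs by on the mean. At the saddle point, for C2-O8 the card's middle eight tenths run from 2.27 Å to 2.46 Å, the card's estimate is 2.30 Å, the calculated length 2.28 Å; for N3-C6 the card's middle eight tenths run from 1.66 Å to 1.78 Å, the card's estimate is 1.76 Å, the calculated length 1.77 Å.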